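The bonds to be made and broken stand in the labels of `c1cncc([Se:7]c2cccnc2)c1.C[C:9](=[O:6])[O:3][OH:2]>>c1cncc([Se:7](c2cccnc2)=[O:2])c1.C[C:9]([OH:6])=[O:3]`: Se7-O2 and H2-O6 form, O2-H2 and O2-O3 break. The step drawn here, read from left to right, is an oxidation of a selenide to the selenoxide by a peracid.

What are the molecules on the left? Se7 is the centre of the selenide `c1cncc([Se:7]c2cccnc2)c1`, where it carries two carbons, one from each of two pyridine rings. Each ring has six atoms, one of them nitrogen, and on the short way round one ring carbon stands between that nitrogen and the carbon bearing Se7. The partner is peracetic acid, `C[C:9](=[O:6])[O:3][OH:2]`: C9 bears a methyl group, is double-bonded to O6 and single-bonded to O3, O3 is joined to O2, and O2 carries H2.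

What does Se7 hold on the right? In the selenoxide `[O:2]=[Se:7](c1cccnc1)c1cccnc1`, its neighbours are the two ring carbons and O2, with a double bond to O2. O2 passes from O3 to Se7 and carries no hydrogen there.

What becomes of the peracid? It ends as acetic acid, `C[C:9](=[O:3])[OH:6]`. H2 passes from O2 to O6, which becomes the hydroxyl oxygen on C9, and C9-O6 drops to a single bond. O3, once bonded to both C9 and O2, has C9 as its one neighbour, and O3-C9 rises to a double bond. The peracid has three oxygens, O2, O3 and O6; acetic acid has two, O3 and O6.

What do the formal charges show? Every atom on both sides is drawn without one, Se7 and O2 included.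

Reaction energies are differences between the separate, relaxed molecules of the two sides; the energies are electronic, in the gas phase; one set of geometries, optimised at B3LYP-D3(BJ)/def2-SVP, serves both levels. From B3LYP/def2-SVP to B3LYP-D3(BJ)/def2-SVP this step's reaction energy goes from -23.1 kcal/mol to -24.2 kcal/mol, a shift of -1.1 kcal/mol. For this class (36 counted steps), the median shift is -1.0 kcal/mol, with eight of ten between -1.5 kcal/mol and -0.8 kcal/mol; this step is among those counted and lies inside that span. Given a further step of the class, take 1.0 kcal/mol off the value at B3LYP/def2-SVP, and the result estimates its reaction energy at B3LYP-D3(BJ)/def2-SVP, allowing 0.5 kcal/mol, that span's farthest reach from its median; the margin is on the shift between the two levels alone, not on how accurate either level is. Worked on this step, -23.1 kcal/mol less 1.0 kcal/mol makes -24.1 kcal/mol, against -24.2 kcal/mol at B3LYP-D3(BJ)/def2-SVP; 0.1 kcal/mol apart, inside the margin.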